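Keep the drawing in front of you and look at what sits on the reacting atoms: `FC(F)(F)c1ccc([C:6]#[CH:9])cc1.Cl[B:7](Cl)[Cl:1]>>FC(F)(F)c1ccc(/[C:6](=[CH:9]/[Cl:1])[B:7](Cl)Cl)cc1`. What does C6 carry? It carries the benzene ring, and that ring has a trifluoromethyl group para to the alkyne. And C9? It carries one hydrogen, and a triple bond joins it to C6. That makes C9 the open end of the alkyne, with the ring-bearing carbon C6 next to it. The second molecule is boron trichloride. B7 bears three chlorine atoms, and one of them is labelled Cl1. The step drawn here, read from left to right, is a haloboration of an alkyne, boron and the halogen adding to one side over four centres.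

Which bonds change, then? Two bonds form. C6-B7 is the new bond between carbon and boron, and C9-Cl1 is the new bond between carbon and chlorine. One bond breaks, and that is B7-Cl1, in the same step. Cl1 therefore starts on boron and ends on carbon, at the alkyne end away from the ring. What is new in the product? You now have an alkene: C6-C9, a triple bond on the left of the arrow, is a double bond on the right. C6 bears the ring and a boron with two chlorines, and C9 bears its hydrogen and Cl1. Counted from the separated molecules: electronic energies, gas phase, geometries from B3LYP-D3(BJ)/def2-SVP throughout. Between M06-2X/def2-TZVP and ωB97M-V/def2-TZVP this step's barrier moves by -2.4 kcal/mol: from 22.9 kcal/mol to 20.5 kcal/mol. Over 53 steps of the class, computed alike, that change has a median of -2.4 kcal/mol; its middle eight tenths run from -3.1 kcal/mol to -1.9 kcal/mol: this step lies inside that span. For a next step computed alike expect the barrier at ωB97M-V/def2-TZVP within 0.7 kcal/mol of its barrier at M06-2X/def2-TZVP plus the class's median: in the class itself that held for eight of ten or more of the steps. Taken as it is, this step's barrier at M06-2X/def2-TZVP misses the one at ωB97M-V/def2-TZVP by 2.4 kcal/mol; the class's median added gives a sum of 20.5 kcal/mol, 0.0 kcal/mol away: within the allowance. This step is one of the 53 steps counted.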